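Which bonds does `N[C@H:1]1[NH:8][C:9](=O)[C@H:6]1N>>N/[CH:1]=[CH:6]\N.O=[C:9]=[NH:8]` make and break? C6-C9 and C1-N8 break, and C1-C6 and N8-C9 each rise to a double bond. The class of this step gathers steps that start from one molecule, drawn from two public data sets and recomputed at one level, in each of which, as here, a carbon-carbon bond breaks, a carbon-nitrogen bond breaks, a carbon-carbon single bond becomes a double bond and a carbon-nitrogen single bond becomes a double bond. Membership goes by the changing bonds and by which of them share an atom, not by what else the molecule bears; the largest member has 9 non-hydrogen atoms.

What is the starting molecule? It is a four-membered lactam whose ring runs from C1 through N8, C9 and C6 back to C1. C9 is the carbonyl carbon, doubly bonded to its oxygen and joined in the ring to N8 and C6. N8 bears one hydrogen. C1 and C6 are neighbouring ring carbons, each with one hydrogen and one amino group, and each is drawn as a stereocentre.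

What comes out of the ring? One molecule gives two. The first holds the new double bond between C1 and C6, with one hydrogen and one amino group on each of these carbons, and the drawing places the two amino groups cis across it. The second is isocyanic acid: C9 now bears N8 and the oxygen, each by a double bond, and N8 bears one hydrogen.

What do the reacting atoms form on the way? At the saddle point, C1, C6, C9 and N8 form a ring of four atoms.

The two barriers are taken from the minimum at the reactant end of the path; one level serves throughout, B3LYP-D3(BJ)/def2-SVP in the gas phase, for geometries and harmonic frequencies too; in this class one molecule passes through the saddle point. A barrier with zero-point energy is the electronic barrier plus the change in the energy that vibrations retain at absolute zero. A correction of -1.3 kcal/mol leads from this step's barrier of 27.8 kcal/mol in electronic energy to 26.5 kcal/mol with zero-point energy. 77 steps of the class are counted: their median correction is -3.1 kcal/mol, and four of five run from -3.9 kcal/mol to -1.9 kcal/mol; this step's correction lies over that range. With 3.1 kcal/mol taken off, the electronic barrier met the barrier with zero-point energy within 1.2 kcal/mol in at least four of five counted steps; the same serves for a further step of the class. 27.8 kcal/mol less 3.1 kcal/mol leaves 24.7 kcal/mol; computed: 26.5 kcal/mol; the gap, 1.8 kcal/mol, lies outside the margin.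

How often such an estimate holds was counted on some computed cases of the class; for further cases it may hold less often.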